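`COC(OC)[C:6](=[C:10]=[O:2])[C:1](C)=[O:9].[CH:4]#[CH:3]>>COC(OC)[c:6]1[c:10](=[O:2])[cH:3][cH:4][o:9][c:1]1C`

`C[C:1](=[O:9])[C:6](C(F)(F)F)=[C:10]=[O:2].[CH:4]#[CH:3]>>C[c:1]1[o:9][cH:4][cH:3][c:10](=[O:2])[c:6]1C(F)(F)F`

Read from left to right, both reactions drawn here are of one class: each is a [4+2] cycloaddition of an alpha-oxoketene with an alkyne to a 4H-pyran-4-one.

The single change between the two structures is the group on C6: the dimethoxymethyl member carries a dimethoxymethyl group there, the trifluoromethyl member a trifluoromethyl group, and the two are otherwise identical. In each member, one molecule is the alpha-oxoketene, in which C6 is doubly bonded to the ketene carbon C10 and C10 is doubly bonded to O2. C6 also bears an acetyl group, in which C1 is doubly bonded to O9 and carries a methyl group. The other molecule is acetylene, with a triple bond between C3 and C4. In both members two bonds form, O9-C4 and C10-C3, and none breaks. O9-C1 drops to a single bond, C6-C10 drops to a single bond, C4-C3 drops to a double bond, and C1-C6 rises to a double bond. The changed group sits on C6, an atom that forms neither new bond, and C6 stands next to C10, one end of C10-C3. Each product is a six-membered ring of five carbons and one oxygen. The ring runs O9, C1, C6, C10, C3, C4 and back to O9. In it, C10 bears O2 as a ketone oxygen, C1 bears the methyl group, and C3 and C4 each bear one hydrogen.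

The geometries come from the gas phase for both media; gaps of 1.0 kcal/mol or less are left uncalled; the barriers are given in electronic energy, all of them at B3LYP-D3(BJ)/def2-SVP; the zero of both barriers is the separated molecules. In the gas phase, the dimethoxymethyl member has a barrier of 17.5 kcal/mol and the trifluoromethyl member one of 15.1 kcal/mol; the trifluoromethyl member's is the lower by 2.4 kcal/mol. In a conductor-like polarizable continuum model of toluene the barrier is 18.8 kcal/mol for the dimethoxymethyl member and 16.3 kcal/mol for the trifluoromethyl member; the gap is 2.5 kcal/mol, and the lower barrier is the trifluoromethyl member's. Going from the gas phase to the conductor-like model of toluene, the barrier of the dimethoxymethyl member moves by +1.3 kcal/mol, that of the trifluoromethyl member by +1.2 kcal/mol; the trifluoromethyl member's barrier less the dimethoxymethyl member's makes a gap of -2.4 kcal/mol before the change and of -2.5 kcal/mol after, a move of 0.1 kcal/mol. Among 299 counted pairs that 216 reactions of the class form, the same change of medium moves a barrier by 1.4 kcal/mol in the median and a pair's gap by 0.2 kcal/mol, sizes without sign; eight of ten gaps move by 0.4 kcal/mol or less; the order that is called in the gas phase, in 196 pairs, stands in the conductor-like model of toluene in 181, is turned round in none and is too close to call in 15; this pair is one of those counted. Should a further pair of this class come up, take the gap in the gas phase as the estimate of the gap in the conductor-like model of toluene, usually to within 0.4 kcal/mol; against a gap's 0.2 kcal/mol, a barrier's own median move is 1.4 kcal/mol: twice as much or more; the 0.4 kcal/mol comes from the spread of the gaps' moves and says nothing of the error of the continuum model. Worked on this pair: a move of 0.1 kcal/mol, within the allowance of 0.4 kcal/mol; and the order stands: the lower barrier is the trifluoromethyl member's in the gas phase and in the conductor-like model of toluene.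

How often such an estimate holds was counted on some computed cases of the class; for further cases it may hold less often.

The gas-phase barriers are better taken from ωB97M-V/def2-TZVP, which on the same geometries gives 24.9 kcal/mol for the dimethoxymethyl member and 22.4 kcal/mol for the trifluoromethyl member.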